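`CC(C)[C@@:5](C)([CH3:2])[N+:6](C)(C)[O-:7]`

H2-O7 has to form. H2-C2 has to break. C5-N6 has to break. C2-C5 rises to a double bond. That is my list: one bond made, two bonds broken, one bond raised in order.

Now I read the reactant, `CC(C)[C:5](C)([CH3:2])[N+:6](C)(C)[O-:7]`. C5 carries four groups: a methyl group, an isopropyl group, the methyl carbon C2 and the nitrogen N6. N6 carries two further methyl groups and O7. N6 has a formal positive charge. O7 has a formal negative charge. H2 is one of the three hydrogens on C2. So O7 and H2 start in the same molecule, joined through N6, C5 and C2.

Next I write down the other end. One product is `[CH2:2]=[C:5](C)C(C)C`, where C5 and C2 share the double bond and C2 is a methylene end. The other product is `C[N:6](C)[OH:7]`, where N6 keeps its two methyl groups and O7 carries the former H2. Neither product has a formal charge. One molecule has become two.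

I hold these questions open. How high is the barrier? Where on the path does the transition state lie? How many stages does the path have? Do H2-C2 and H2-O7 change together, or one after the other? And where does C5-N6 stand at the transition state? I take them as the path brings them.

Before I walk the path, I fix my terms. Barriers are counted from the minimum at the reactant end of the path; unless something else is named they are given in electronic energy, in the gas phase, at B3LYP-D3(BJ)/def2-SVP. Bond orders are Wiberg bond orders in the IAO basis.

I start from the reactant end and keep my eye on three distances: H2-O7, H2-C2 and C5-N6. I make my first stop on the climb. At 24% of the stretch of the path in which the bonds change the electronic energy at B3LYP-D3(BJ)/def2-SVP in the gas phase is 8.6 kcal/mol above the minimum at the reactant end of the path, with H2-O7 at 1.78 Å (bond order 0.10), H2-C2 at 1.12 Å (0.84), C5-N6 at 1.98 Å (0.57).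

Now I go to the top of the climb. The calculation has a barrier in electronic energy above the minimum at the reactant end of the path at B3LYP-D3(BJ)/def2-SVP in the gas phase that comes to 12.7 kcal/mol for this step, and beside it a barrier in electronic energy above the minimum at the reactant end of the path at ωB97M-V/def2-TZVP//B3LYP-D3(BJ)/def2-SVP in the gas phase that comes to 22.6 kcal/mol.

I place the summit next. The transition state comes at 54% of the stretch of the path in which the bonds change. Judged by how far the bond changes have come, the transition state is central. I settle the count of stages too. The path has a single stage.

Then I turn to H2 itself, the atom that changes partner. Along the path H2-C2 and H2-O7 change together, and H2-C2 and H2-O7 are about equally far along at the transition state.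

That leaves C5-N6. C5-N6 is further along than H2-O7 at the transition state, and C5-N6 is further along than H2-C2 at the transition state.

I make one more stop, close to the product end, and I look at the same three distances again. At 97% of the stretch of the path in which the bonds change the electronic energy at B3LYP-D3(BJ)/def2-SVP in the gas phase is 3.3 kcal/mol below the minimum at the reactant end of the path, with H2-O7 at 0.99 Å (bond order 0.78), H2-C2 at 1.90 Å (0.08), C5-N6 at 2.62 Å (0.05).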